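The question: for the step `CC[CH:5]=[N+:8]=[N-:1].C[C:6]#[C:2]c1ccco1>>CC[C@@H:5]1[N:8]=[N:1][C:2](c2ccco2)=[C:6]1C`, what does the transition state look like and how high is the barrier?

The forecaster reasoned that the diazo carbon C5 would be the nucleophilic end of the dipole. Its bond to the alkyne should then run ahead of the nitrogen-carbon bond. The forecaster argued that the furan ring on C2 could delocalize negative charge building up on the alkyne as C5 attacks C6. It judged that the methyl group on C6 would be a mild donor and give no such help. The geometry of attack should therefore put C5 on the carbon whose partner could best stabilize the developing charge. The forecaster concluded that C5-C6 would be clearly shorter than N1-C2 at the transition state.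

The height of the barrier should depend on effects that pull in opposite directions. The ethyl group on C5 should slightly raise the filled orbital of the dipole and help the addition. The forecaster reasoned that an internal alkyne would make the approach harder than a terminal one would. It argued that the furan conjugation would have to be partly broken as C2 pyramidalizes, but that premise is mistaken: C2 goes from linear to trigonal planar and keeps a pi bond that can conjugate with the furan. A balance of these factors should fix the barrier, in the forecaster's view. The forecaster reasoned that trading two pi bonds for two sigma bonds and relieving the triple bond would make the step strongly exothermic. The transition state should therefore come early, with long forming bonds and little pyramidalization.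

The step drawn here, read from left to right, is a 1,3-dipolar cycloaddition of a diazo compound to an alkyne.

Partner A is `CC[CH:5]=[N+:8]=[N-:1]`, which bears N1, C5 and N8, and partner B is `C[C:6]#[C:2]c1ccco1`, which bears C2 and C6.

Now the structures as drawn. C5 carries the ethyl group and a hydrogen, and it is joined to N8, which in turn is joined to the terminal N1. N8 bears the formal positive charge and N1 the formal negative one. C6 carries the methyl group, and C2 carries the furan ring. Two bonds form, C5-C6 and N1-C2. The product holds a new ring of five atoms: C5, N8, N1, C2 and C6. On the way C5-N8 drops to a single bond, the triple bond C6-C2 drops to a double bond, and the formal charges disappear. The nitrogen pair is drawn with a double bond on both sides of the arrow.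

What sort of path links the two sides? The path runs in one stage.

How far apart do the reacting atoms stand at the transition state? The optimised structure has C5-C6 at 2.25 Å at the transition state. The forecast of 2.22 Å for C5-C6 was 0.03 Å too short, which counts as a hit.

At the other new bond the calculation finds N1-C2 at 2.40 Å. The forecast of 2.60 Å for N1-C2 was 0.20 Å too long.

For scale, the finished ring has C5-C6 at 1.50 Å at the product end of the path and N1-C2 at 1.44 Å.

Distances are one measure, and the electrons in these bonds are another. The charges are IAO charges and the bond orders are of Wiberg's kind, in the IAO basis, at B3LYP-D3(BJ)/def2-SVP. The bond order of C5-C6 at the transition state, 0.30, is larger than that of N1-C2, 0.21. The bonds that were present from the start appear as C5-N8 with a bond order of 1.30 at the transition state, C6-C2 with a bond order of 2.41 and N8-N1 with a bond order of 2.31.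

What share of the whole change has been made at this point? C5-C6 has made 29% of its change in bond order, and N1-C2 has made 20% of its change in bond order. The pair has a synchronicity of 0.81 at the transition state. The two forming bonds have made 24% of their change in bond order on average at the transition state. The blind forecast that the transition state would be early holds: this is an early transition state.

The energies remain. The setting, unless another is named: electronic energy, ωB97M-V/def2-TZVP//B3LYP-D3(BJ)/def2-SVP, the gas phase, with a barrier measured from the separated molecules.

Which pairing of frontier orbitals lies closer in the separated partners? The gap from the HOMO of partner A to the LUMO of partner B at B3LYP-D3(BJ)/def2-SVP, 5.1 eV, is larger than the gap from the HOMO of partner B to the LUMO of partner A at B3LYP-D3(BJ)/def2-SVP, 4.7 eV.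

The whole step comes with a reaction energy that comes to -59.8 kcal/mol in electronic energy between the separate, relaxed molecules of the two sides at ωB97M-V/def2-TZVP//B3LYP-D3(BJ)/def2-SVP in the gas phase.

What does it cost to bring the partners into the geometry of the transition state? The electronic distortion energy of partner A at B3LYP-D3(BJ)/def2-SVP in the gas phase, 14.1 kcal/mol, is larger than that of partner B, 12.1 kcal/mol. Against that cost stands an electronic interaction energy of -14.0 kcal/mol between the two distorted partners at the transition state at B3LYP-D3(BJ)/def2-SVP in the gas phase. The 14.1 kcal/mol of electronic energy to distort partner A, the 12.1 kcal/mol of electronic energy to distort partner B and the electronic interaction energy of -14.0 kcal/mol between them add up to the barrier of 12.2 kcal/mol in electronic energy above the separated molecules at B3LYP-D3(BJ)/def2-SVP in the gas phase.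

That leaves the question of height in the setting named above. The step faces a barrier that comes to 15.3 kcal/mol in electronic energy above the separated molecules at ωB97M-V/def2-TZVP//B3LYP-D3(BJ)/def2-SVP in the gas phase. The blind forecast of 15.0 kcal/mol for the barrier in electronic energy above the separated molecules at ωB97M-V/def2-TZVP//B3LYP-D3(BJ)/def2-SVP in the gas phase was 0.3 kcal/mol too low, which counts as a hit.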